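Start with the step you asked about: `CN1CC[C@@H]2C[C@H]1C[C:5](=[O:3])C2.[FeH2:4]<-1<-2(<-[P:2](c3ccccc3)(CC[NH:8]2CC[P]1(c1ccccc1)c1ccccc1)c1ccccc1)<-[C-]#[O+]>>CN1CC[C@@H]2C[C@H]1C[C@@H:5]([O-:3])C2.[FeH+:4]<-1<-2(<-[P](CC[NH:8]1CC[P:2]2(c1ccccc1)c1ccccc1)(c1ccccc1)c1ccccc1)<-[C-]#[O+]`. At one end of the ketone a methyl group sits on the ring nitrogen, and that nitrogen belongs to a bridged bicyclic frame. Walk along the ring carbons to C5, which carries O3 as its carbonyl oxygen and is bonded to two ring methylene groups. The two molecules form a single complex at the start. Cross over to the partner and you reach Fe4, which carries the hydrides H4a and H4b. In the starting complex Fe4 holds carbon monoxide and an amine pincer with two diphenylphosphino arms. N8 is the central nitrogen of that pincer and carries H8, and P2 is one of its phosphorus atoms. As drawn, C5-H4a forms, and Fe4-H4a breaks. The change drawn is a hydride transfer from iron to a carbonyl carbon, which gives an ion pair. H4b and the carbon monoxide stay on Fe4 from start to end. Both energies and geometries were computed with OrbMol v2, which is a neural network potential. The complex was taken as a singlet throughout. This is one step of the cycle, from a complex taken as already formed. Your question, put plainly: how steep is the climb for H4a on its way from Fe4 to C5?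

The forecaster saw the drawing, the kind of step, the method and a note on the starting form, but no number. The forecaster judged H4a to be hydridic and loosely held, pushed by the two phosphorus donors on a low-spin, electron-rich iron and probably by H4b lying opposite it, with carbon monoxide withdrawing only some density. It took the ketone for a fairly ordinary electrophile, less activated than an aldehyde, and gave the distant ring amine little weight. It reasoned that H8 on N8 would reach O3 and tighten its hold as charge built on oxygen, which would pull the saddle point down considerably. Charge separation in the gas phase normally cost a lot, it recalled, but here the alkoxide stayed paired with the cationic iron fragment through that contact and coulombic attraction, and the new carbon-hydrogen bond paid back energy. It therefore settled on a mildly uphill step with a moderate barrier. It pictured the saddle point as somewhat late in charge, with H4a still shared between Fe4 and C5.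

OrbMol v2 aims to copy ωB97M-V/def2-TZVPD, and a small network taught at that level on similar steps corrected the electronic energies. Zero-point energy is not part of the electronic energies, and a hydrogen moves in this step. The scale is gas-phase electronic energy, from the first minimum. The answer to your question is a climb of 13.9 kcal/mol to the saddle point. The start is one located arrangement of the partners, in one conformer, which need not be the lowest. For the barrier the guess came to 12.0 kcal/mol, 1.9 kcal/mol too low. Counted from the start, the final form is 12.4 kcal/mol higher. On end minus start the forecaster named 5.0 kcal/mol, which is 7.4 kcal/mol too low. The profile also holds a barrier of 1.5 kcal/mol for the way back. One barrier of the step, forward or back, is near the method's error.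

Now the geometry around H4a. At the transition state C5-H4a reads 1.58 Å. The guess of 1.60 Å for C5-H4a in the transition state turned out 0.02 Å too long. Fe4-H4a stands at 1.66 Å in the transition state. For Fe4-H4a in the transition structure the guess came to 1.70 Å, 0.04 Å too long. O3···H8 is 1.86 Å at the transition state, and N8-H8 comes to 1.03 Å at the transition state. O3-C5 is 1.26 Å at the saddle point. The other bonds of the metal complete the picture. Fe4-H4b is 1.53 Å in the transition structure. At the transition state Fe4-N8 is 2.06 Å. At the saddle point Fe4-P2 stands at 2.20 Å. H8 stays on N8, and at the end it holds O3 in an ion pair, and its own move was not followed. The drawing leaves it out, but at the end H4a is still held by Fe4 as well. Bond lengths at the start and the end are left out, as too few were checked.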